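Which bonds change in the step `C[C@@]1(CO)C[C@H:8]2[C:4](=O)[O:5][C@@H:6]1[CH:1]=[CH:7]2>>O=[C:4]=[O:5].C[C@@]1(CO)C[CH:8]=[CH:7][CH:1]=[CH:6]1`, and how high is its barrier? C8 and C6 are the bridgeheads of a bicyclic lactone, each bearing one hydrogen. C8 carries the lactone carbonyl carbon C4 and a ring methylene; C6 carries the lactone oxygen O5 and a quaternary ring carbon with a methyl group and a hydroxymethyl group. The methylene and the quaternary carbon are bonded to each other, forming one two-carbon bridge. A second two-carbon bridge runs through C1 and C7, which share a double bond, with C1 on C6 and C7 on C8. The step drawn here, read from left to right, is a retro-Diels-Alder loss of carbon dioxide from the bicyclic adduct of a 2-pyrone and an alkene. Two bonds break, C8-C4 and C6-O5, and the lactone bridge leaves as carbon dioxide, `O=[C:4]=[O:5]`. O5-C4 rises to a double bond, and C4 now bears two doubly bonded oxygens. In the carbocycle `C[C@]1(CO)[CH:6]=[CH:1][CH:7]=[CH:8]C1`, a six-membered ring, C7-C1 drops to a single bond, C8-C7 rises to a double bond and C1-C6 rises to a double bond. On geometries from B3LYP-D3(BJ)/def2-SVP throughout: electronic energies in the gas phase, with barriers from the reactant at its lowest located minimum. This step's barrier reads 30.3 kcal/mol at B3LYP-D3(BJ)/def2-SVP and 36.9 kcal/mol at ωB97M-V/def2-TZVP, a move by +6.6 kcal/mol. Over 244 steps of the class, computed alike, that change has a median of +6.9 kcal/mol; its middle eight tenths run from +6.3 kcal/mol to +7.3 kcal/mol: this step lies inside that span. Take the barrier at B3LYP-D3(BJ)/def2-SVP of a next step computed alike and add the median of its class; the barrier at ωB97M-V/def2-TZVP should lie within 0.6 kcal/mol of that: it held in eight of ten or more of these steps. With nothing added this step's barriers at B3LYP-D3(BJ)/def2-SVP and at ωB97M-V/def2-TZVP lie 6.6 kcal/mol apart; the sum with the median, 37.2 kcal/mol, is 0.3 kcal/mol off, within the allowance. None of the 244 steps counted is this step.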